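`C[C@@H:9]1[N:8]=[N:3][CH2:5][CH:6]=[C:7]1Oc1ccccc1`

The reactant is a ring of six atoms. N3 and N8 stand next to each other in it, joined by a double bond. N8 is bonded to C9, which carries a methyl group, and N3 is bonded to C5, a methylene carbon. C5 is attached to C6, C6 is double-bonded to C7, and C7, which bears the phenoxy group, closes the ring to C9. The reaction as drawn is `C[C@@H:9]1[N:8]=[N:3][CH2:5][CH:6]=[C:7]1Oc1ccccc1>>C/[CH:9]=[C:7](\Oc1ccccc1)[CH:6]=[CH2:5].[N:8]#[N:3]`. C9-N8 and C5-N3 break. C9-C7 rises to a double bond, and so does C6-C5. C7-C6 drops to a single bond, and N3-N8 becomes the triple bond of dinitrogen. The step drawn here, read from left to right, is a retro-Diels-Alder loss of dinitrogen from a 3,6-dihydropyridazine to a diene. How high is the saddle point on this path, and what does "the barrier" mean for it? Which kind of energy is counted, and from which starting point? Unless something else is named, an energy here is an electronic energy at ωB97M-V/def2-TZVP on geometries from B3LYP-D3(BJ)/def2-SVP in the gas phase, and a barrier is counted from the reactant at its lowest located minimum. On this convention the step has a barrier in electronic energy above the reactant at its lowest located minimum at ωB97M-V/def2-TZVP//B3LYP-D3(BJ)/def2-SVP in the gas phase that comes to 12.0 kcal/mol. The first correction brings a barrier in electronic energy with zero-point energy above the reactant at its lowest located minimum at ωB97M-V/def2-TZVP//B3LYP-D3(BJ)/def2-SVP in the gas phase that comes to 10.0 kcal/mol. Next comes a barrier in enthalpy above the reactant at its lowest located minimum at ωB97M-V/def2-TZVP//B3LYP-D3(BJ)/def2-SVP in the gas phase that comes to 10.2 kcal/mol. The free energy of activation is the Gibbs energy of the transition state minus that of the reactant, the quantity that enters the rate constant in transition-state theory. For this step the calculation finds a barrier in free energy (harmonic, 1 atm) above the reactant at its lowest located minimum at ωB97M-V/def2-TZVP//B3LYP-D3(BJ)/def2-SVP in the gas phase that comes to 10.3 kcal/mol. In the calculation, going from electronic energy to free energy (harmonic, 1 atm) at B3LYP-D3(BJ)/def2-SVP in the gas phase lowers the barrier, counted from the reactant at its lowest located minimum, by 1.8 kcal/mol. A separate treatment of the low modes brings a barrier in free energy (low modes after Grimme, 1 atm) above the reactant at its lowest located minimum at ωB97M-V/def2-TZVP//B3LYP-D3(BJ)/def2-SVP in the gas phase that comes to 10.0 kcal/mol. For the other standard state, the two treatments stand at a barrier in free energy (harmonic, 1 M) above the reactant at its lowest located minimum at ωB97M-V/def2-TZVP//B3LYP-D3(BJ)/def2-SVP in the gas phase that comes to 10.3 kcal/mol and a barrier in free energy (low modes after Grimme, 1 M) above the reactant at its lowest located minimum at ωB97M-V/def2-TZVP//B3LYP-D3(BJ)/def2-SVP in the gas phase that comes to 10.0 kcal/mol. From where is the count taken? The path has a starting point of its own, and from there the step has a barrier in electronic energy above the minimum at the reactant end of the path at ωB97M-V/def2-TZVP//B3LYP-D3(BJ)/def2-SVP in the gas phase that comes to 11.4 kcal/mol. Where does the step lead? The step has a reaction energy of -33.9 kcal/mol in electronic energy between the minima at the two ends of the path at B3LYP-D3(BJ)/def2-SVP in the gas phase. It also has a reaction energy of -37.5 kcal/mol in electronic energy between the minima at the two ends of the path at ωB97M-V/def2-TZVP//B3LYP-D3(BJ)/def2-SVP in the gas phase.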